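`CCC/[CH:7]=[CH:2]/[CH2:4][B:8](F)F`

Two fluorines sit on the boron B8, and B8 hangs on the methylene carbon C4. Next to C4 stands C2, joined by a double bond to C7, and C7 carries a propyl chain. The step as drawn is `CCC/[CH:7]=[CH:2]/[CH2:4][B:8](F)F>>CCC[C@H:7]([CH:2]=[CH2:4])[B:8](F)F`.

The step drawn here, read from left to right, is a 1,3-borotropic shift of an allylboron compound.

Read from the drawing, B8-C7 forms and B8-C4 breaks, while C2-C7 drops to a single bond and C4-C2 rises to a double bond. In the product C7 is a stereocentre, bearing boron, the propyl chain, a vinyl group and a hydrogen.

How high should the climb be? The forecaster pictured the boron accepting electron density from the allyl pi bond as it slides to the other end. The forecaster reasoned that fluorine lone pairs would donate into the empty boron orbital. It reasoned that this donation would destabilise the transition state.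

Where should the step end? The forecaster judged that the internal disubstituted double bond would give way to a terminal monosubstituted one at some cost. It reasoned that boron on a secondary carbon would recover only part of that cost, though it was mistaken to assume any such gain, since boron normally prefers the less substituted carbon. The branched product should then lie above the reactant.

What does the calculation say about the climb? The level is ωB97M-V/def2-TZVP//B3LYP-D3(BJ)/def2-SVP in the gas phase, the energies are given in electronic energy and a barrier is counted from the reactant at its lowest located minimum, unless something else is named. The saddle point between the two ends carries a 31.7 kcal/mol barrier in electronic energy above the reactant at its lowest located minimum at ωB97M-V/def2-TZVP//B3LYP-D3(BJ)/def2-SVP in the gas phase. The blind forecast of 29.0 kcal/mol for the barrier in electronic energy above the reactant at its lowest located minimum at ωB97M-V/def2-TZVP//B3LYP-D3(BJ)/def2-SVP in the gas phase turned out 2.7 kcal/mol too low.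

Which barrier is meant, though, once the bare electronic energy gives way to other kinds of energy? Zero-point energy comes in with a 31.2 kcal/mol barrier in electronic energy with zero-point energy above the reactant at its lowest located minimum at ωB97M-V/def2-TZVP//B3LYP-D3(BJ)/def2-SVP in the gas phase. Enthalpy brings a 30.5 kcal/mol barrier in enthalpy above the reactant at its lowest located minimum at ωB97M-V/def2-TZVP//B3LYP-D3(BJ)/def2-SVP in the gas phase. The free energy of activation is the gap in free energy between the saddle point and the reactant, the quantity that enters a rate. The harmonic treatment arrives at a 33.4 kcal/mol barrier in free energy (harmonic, 1 atm) above the reactant at its lowest located minimum at ωB97M-V/def2-TZVP//B3LYP-D3(BJ)/def2-SVP in the gas phase. The low modes after Grimme bring a 32.4 kcal/mol barrier in free energy (low modes after Grimme, 1 atm) above the reactant at its lowest located minimum at ωB97M-V/def2-TZVP//B3LYP-D3(BJ)/def2-SVP in the gas phase. The standard state comes into play with a 33.4 kcal/mol barrier in free energy (harmonic, 1 M) above the reactant at its lowest located minimum at ωB97M-V/def2-TZVP//B3LYP-D3(BJ)/def2-SVP in the gas phase. Its counterpart for the low modes is a 32.4 kcal/mol barrier in free energy (low modes after Grimme, 1 M) above the reactant at its lowest located minimum at ωB97M-V/def2-TZVP//B3LYP-D3(BJ)/def2-SVP in the gas phase.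

And how far does the number depend on the method, with the structures left alone? Level after level on the same structures (the saddle point and the minima on both sides, from B3LYP-D3(BJ)/def2-SVP), the barrier in electronic energy above the reactant at its lowest located minimum in the gas phase reads 32.0 kcal/mol at B3LYP-D3(BJ)/def2-SVP, 29.0 kcal/mol at M06-2X/6-31G(d), 30.2 kcal/mol at M06-2X/def2-TZVP and 31.7 kcal/mol at ωB97M-V/def2-TZVP. Two of these levels can also be read against the geometry's own. From B3LYP-D3(BJ)/def2-SVP to M06-2X/6-31G(d)//B3LYP-D3(BJ)/def2-SVP the barrier, counted from the reactant at its lowest located minimum, falls by 3.0 kcal/mol; both barriers are in electronic energy in the gas phase. From B3LYP-D3(BJ)/def2-SVP to M06-2X/def2-TZVP//B3LYP-D3(BJ)/def2-SVP the barrier, counted from the reactant at its lowest located minimum, falls by 1.8 kcal/mol; both barriers are in electronic energy in the gas phase.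

Where does the step lead, once the saddle point is passed? The path closes with a 2.9 kcal/mol reaction energy in electronic energy between the minima at the two ends of the path at ωB97M-V/def2-TZVP//B3LYP-D3(BJ)/def2-SVP in the gas phase. The geometry's own level shows a 2.9 kcal/mol reaction energy in electronic energy between the minima at the two ends of the path at B3LYP-D3(BJ)/def2-SVP in the gas phase. The reactant and the product show a 3.0 kcal/mol reaction energy in electronic energy between the reactant and the product, each at its lowest located minimum at ωB97M-V/def2-TZVP//B3LYP-D3(BJ)/def2-SVP in the gas phase. The blind forecast of 2.0 kcal/mol for the reaction energy in electronic energy between the reactant and the product, each at its lowest located minimum at ωB97M-V/def2-TZVP//B3LYP-D3(BJ)/def2-SVP in the gas phase turned out 1.0 kcal/mol too low, which counts as a hit.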